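`CCC[C:3]#[N+:9][CH2-:8].C[C:1](C)=[N:4]C(F)(F)F`

One group is swapped between these two reactions: the propyl group on C3 gives way to a difluoromethyl group, and everything else stays put. The propyl reaction is drawn as `CCC[C:3]#[N+:9][CH2-:8].C[C:1](C)=[N:4]C(F)(F)F>>CCC[C:3]1=[N:9][CH2:8][N:4](C(F)(F)F)[C:1]1(C)C`. The difluoromethyl reaction starts from `[CH2-][N+]#CC(F)F` and runs with the same partner, `CC(C)=NC(F)(F)F`, to `CC1(C)C(C(F)F)=NCN1C(F)(F)F`.

Read the drawing atom by atom. In the starting chain, C8 carries the negative formal charge, N9 the positive one, and C3 is tied to N9 by a triple bond. In the partner, C1 is double-bonded to N4, C1 holds two methyl groups and N4 holds a trifluoromethyl group. Two bonds form, C3-C1 and C8-N4, and C1-N4 drops to a single bond, while C3-N9 drops to a double bond. The product has a ring of five atoms.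

The swapped group sits directly on C3, an atom that gains a bond. C8, the other carbon of the starting chain that gains a bond, lies on the other side of N9. What does the swap do to the barrier? Which new bond shows a difference at the transition state, the one at C3 or the one at C8? And where does the step end?

Start with the energy. Unless something else is named, an energy here is an electronic energy at ωB97M-V/def2-TZVP on geometries from B3LYP-D3(BJ)/def2-SVP in the gas phase and a barrier is counted from the complex of the two partners. In the calculation, from the propyl member to the difluoromethyl member the barrier in electronic energy above the complex of the two partners at ωB97M-V/def2-TZVP//B3LYP-D3(BJ)/def2-SVP in the gas phase goes up by 2.7 kcal/mol, from 6.5 kcal/mol to 9.2 kcal/mol. A second pair of barriers belongs beside that one. The propyl member has a 5.4 kcal/mol barrier in electronic energy above the complex of the two partners at B3LYP-D3(BJ)/def2-SVP in the gas phase for the propyl member. The difluoromethyl member has an 8.8 kcal/mol barrier in electronic energy above the complex of the two partners at B3LYP-D3(BJ)/def2-SVP in the gas phase for the difluoromethyl member.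

Now the two transition states, one bond at a time. By bond order is meant the Wiberg bond order in the IAO basis, at B3LYP-D3(BJ)/def2-SVP. The swapped group stands on C3, and the bond to look at now is C3-C1. The optimised structures show C3-C1 at 2.18 Å and C8-N4 at 2.69 Å at the transition state of the propyl member, beside C3-C1 at 2.16 Å and C8-N4 at 2.52 Å at the transition state of the difluoromethyl member. The two members are about the same in the C3-C1 distance, the share of its change in bond order that C3-C1 has made and the share of its change in bond order that C8-N4 has made, all at the transition state. What about C8-N4, at the other end of the new ring? C8-N4 at the transition state of the difluoromethyl member, 2.52 Å, is shorter than that bond at the transition state of the propyl member, 2.69 Å.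

Which of the two new bonds has come further in each member? C3-C1 is further along than C8-N4 at the transition state of the propyl member, and C3-C1 is further along than C8-N4 at the transition state of the difluoromethyl member. As for the place of the saddle point on the path, the transition state is early in both members.

Where does the step end? For the two ring products, the reaction energy in electronic energy between the minima at the two ends of the path at ωB97M-V/def2-TZVP//B3LYP-D3(BJ)/def2-SVP in the gas phase for the propyl member, -61.8 kcal/mol, and that for the difluoromethyl member, -61.1 kcal/mol, are about the same.

Does the barrier go along with the C8-N4 distance in this pair?

In this pair the lower barrier in electronic energy above the complex of the two partners at ωB97M-V/def2-TZVP//B3LYP-D3(BJ)/def2-SVP in the gas phase goes with the longer C8-N4 distance at the transition state.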